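`CS(=O)(=O)[N:1]=[N+:5]=[N-:8].Brc1ccc([C:2]#[CH:4])cc1`

The one change sits on N1: a methylsulfonyl group in `CS(=O)(=O)N=[N+]=[N-]`, a methyl group in `CN=[N+]=[N-]`. The partner in both reactions is the alkyne `C#Cc1ccc(Br)cc1`. Drawn for the methylsulfonyl member, the reaction is `CS(=O)(=O)[N:1]=[N+:5]=[N-:8].Brc1ccc([C:2]#[CH:4])cc1>>CS(=O)(=O)[n:1]1[n:5][n:8][cH:4][c:2]1-c1ccc(Br)cc1`, and the methyl member has the same labels. N1-C2 forms, N8-C4 forms, and a five-membered ring closes. The varied group therefore stands directly on an atom that takes on a new bond. What has to be known? Does the swap alter the barrier at all, and in which direction? What charge do the reacting atoms carry at each transition state? How evenly do the new bonds develop? Where does each reaction end?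

The barrier comes first, and its terms need fixing: unless something else is named, an energy here is an electronic energy at ωB97M-V/def2-TZVP on geometries from B3LYP-D3(BJ)/def2-SVP in the gas phase and a barrier is counted from the separated molecules. In the calculation, going from the methylsulfonyl member to the methyl member lowers the barrier in electronic energy above the separated molecules at ωB97M-V/def2-TZVP//B3LYP-D3(BJ)/def2-SVP in the gas phase by 1.3 kcal/mol, from 20.3 kcal/mol to 19.0 kcal/mol.

One number per member says nothing about the structure at the saddle point, so the transition states need a look of their own. Bond orders are Wiberg bond orders in the IAO basis and charges are IAO charges, at B3LYP-D3(BJ)/def2-SVP. Of the two, the computed picture is this: the transition state is early in both members. Also, the two members are about the same in the mean share of their change in bond order that the two forming bonds have made and the charge on C4, all at the transition state.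

Now to the atom that carries the change. What charge sits on N1? In the calculation, the charge on N1 at the transition state of the methyl member, -0.20 e, is more positive than that at the transition state of the methylsulfonyl member, -0.48 e. And on C2, the atom it is bonding to? Here the charge on C2 at the transition state of the methyl member, -0.02 e, is more negative than that at the transition state of the methylsulfonyl member, 0.02 e.

How evenly do N1-C2 and N8-C4 develop? The computed answer is that the synchronicity at the transition state of the methylsulfonyl member, 0.77, is smaller than that at the transition state of the methyl member, 0.91. For the methyl member alone, at the transition state of the methyl member, N8-C4 and N1-C2 are about equally far along.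

Where does each reaction end, once the ring is closed? For the two products, the reaction energy in electronic energy between the separate, relaxed molecules of the two sides at ωB97M-V/def2-TZVP//B3LYP-D3(BJ)/def2-SVP in the gas phase for the methyl member, -74.2 kcal/mol, is lower than that for the methylsulfonyl member, -63.4 kcal/mol.

Does the barrier depend on the level of the energy? The methylsulfonyl member has a 12.3 kcal/mol barrier in electronic energy above the separated molecules at B3LYP-D3(BJ)/def2-SVP in the gas phase for the methylsulfonyl member. The methyl member has a 13.3 kcal/mol barrier in electronic energy above the separated molecules at B3LYP-D3(BJ)/def2-SVP in the gas phase for the methyl member.

One atom remains, N8, at the far end of the chain from the varied group. At that terminus, the charge on N8 at the transition state of the methyl member, -0.16 e, is more negative than that at the transition state of the methylsulfonyl member, -0.11 e. Does the charge on N8 go along with the barrier in this pair?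

In this pair the lower barrier in electronic energy above the separated molecules at ωB97M-V/def2-TZVP//B3LYP-D3(BJ)/def2-SVP in the gas phase goes with the more negative charge on N8 at the transition state.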